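`C[C:9](C)=[CH:1][O:6][C:3](N)=O`

Two methyl groups sit on C9 and one hydrogen sits on C1, the two ends of the carbon-carbon double bond in the reaction `C[C:9](C)=[CH:1][O:6][C:3](N)=O>>C[C:9](C)([C:3](N)=O)[CH:1]=[O:6]`. A carbon-carbon bond forms, a carbon-oxygen bond breaks, a carbon-oxygen single bond becomes a double bond and a carbon-carbon double bond becomes a single bond: this pattern the step shares with the other members of its class, steps that start from one molecule, all from a public data set, all recomputed at one level. In the steps of one class the same bonds change and the same ones share an atom; the members have at most 10 non-hydrogen atoms. The starting molecule is the carbamate of an enol: O6 links C1 of the alkene to C3, the carbonyl carbon of the carbamoyl group. C3 carries a doubly bonded oxygen and an amino group. C9 has no hydrogen on it; its neighbours are the two methyl carbons and C1. O6 has two neighbours, C1 and C3. The carbamoyl carbon changes partner in this step: C3-O6 breaks and C3-C9 forms, so the group ends up on the other end of the alkene. C1-O6 rises to a double bond and C9-C1 drops to a single bond. At the saddle point C3, O6, C1 and C9 form a ring of four atoms. The product holds an aldehyde and a primary amide on one carbon: C9 now bears four carbons, namely the two methyl groups, the amide carbon C3 and the aldehyde carbon C1, and O6 is the carbonyl oxygen on C1. Both barriers count from the minimum at the reactant end of the path, at B3LYP-D3(BJ)/def2-SVP in the gas phase, with geometries and harmonic frequencies of that level; in this class one molecule passes through the saddle point. A barrier with zero-point energy is the electronic barrier plus the change in the energy that vibrations retain at absolute zero. This step's barrier is 67.5 kcal/mol in electronic energy and 65.7 kcal/mol with zero-point energy: a correction of -1.8 kcal/mol. -2.3 kcal/mol is the median correction over 79 of the class's steps, and -3.1 kcal/mol to -1.4 kcal/mol holds four in five of them; the step told here lies inside that range. For a further step of the class: its electronic barrier less 2.3 kcal/mol, margin 0.9 kcal/mol: enough in at least four of five counted steps. What the median correction gives here, 65.2 kcal/mol, misses the computed 65.7 kcal/mol by 0.5 kcal/mol: inside the margin.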